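Which groups sit at the reacting atoms of `C[C@@H:5]([OH:8])[C@H:3](C#N)[CH3:6]>>C[CH:5]=[O:8].N#C[CH:3]=[CH2:6].[H][H]`? C5 carries a methyl group, the hydroxyl oxygen O8 and one hydrogen; its neighbour C3 carries a cyano group, the methyl carbon C6 and one hydrogen. The steps classed with this one are steps that start from one molecule, taken from two public data sets and computed anew; they share one pattern of bonds with it: a hydrogen-hydrogen bond forms, a carbon-carbon bond breaks, a carbon-hydrogen bond breaks, a hydrogen-oxygen bond breaks, a carbon-carbon single bond becomes a double bond and a carbon-oxygen single bond becomes a double bond. For the class it counts which bonds change and which of them share an atom, nothing else in the molecule; no member has more than 8 non-hydrogen atoms.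

What is the reactant? `C[C@@H:5]([OH:8])[C@@H:3]([CH3:6])C#N` is an open-chain nitrile with a hydroxyl group on the carbon next to C3, and C5 and C3 are both stereocentres as drawn. The hydrogen H8 stands on O8, and the hydrogen H6 stands on the methyl carbon C6.

Which bonds are lost? O8-H8, C6-H6 and C5-C3 break. The chain comes apart between the carbon that bears oxygen and the carbon that bears the cyano group. At the saddle point the reacting atoms O8, H8, H6, C6, C3 and C5 form a ring of six atoms.

What is new in the three products? H8-H6 forms and makes up molecular hydrogen, `[H][H]`. C5-O8 rises to a double bond in the aldehyde `CC=O`. C3-C6 rises to a double bond in the alkene `[CH2:6]=[CH:3]C#N`, where C6 now bears two hydrogens.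

On geometries from B3LYP-D3(BJ)/def2-SVP throughout: electronic energies in the gas phase, with barriers from the minimum at the reactant end of the path. 88.0 kcal/mol at M06-2X/def2-TZVP, 88.3 kcal/mol at ωB97M-V/def2-TZVP: this step's barrier moves by +0.3 kcal/mol between the two. Of its class 42 steps are computed alike: for them that move has a median of +0.2 kcal/mol, and eight of ten lie between -1.0 kcal/mol and +0.6 kcal/mol: this step lies inside that span. +0.2 kcal/mol: so small is the class's median move between M06-2X/def2-TZVP and ωB97M-V/def2-TZVP; for a next step of this class computed alike the allowance is what matters, 1.2 kcal/mol around the barrier at M06-2X/def2-TZVP with the median added; eight of ten or more of the counted steps lay inside. With nothing added this step's barriers at M06-2X/def2-TZVP and at ωB97M-V/def2-TZVP lie 0.3 kcal/mol apart; the sum with the median, 88.2 kcal/mol, is 0.1 kcal/mol off, within the allowance. This step is itself among the 42 steps counted.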